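Here is the step on the board: `C[C:9]#[N+:7][N-:4]c1ccccc1.CC[C:5]#[CH:8]>>CC[c:5]1[c:9](C)[n:7][n:4](-c2ccccc2)[cH:8]1`. Let us read the groups off it. In the first molecule a methyl group sits on C9 and a phenyl ring on N4, with N7 between them. C9 is triply bonded to N7, N7 carries a formal positive charge and N4 a formal negative one. In the second molecule an ethyl group sits on C5, a triple bond joins C5 to C8, and C8 carries a hydrogen. Two new bonds must form, C9-C5 and N4-C8. The product as drawn holds a five-membered ring. In that ring the carbon with the ethyl group is bonded to the carbon with the methyl group, and the carbon with the hydrogen is bonded to the nitrogen with the phenyl ring.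

The step drawn here, read from left to right, is a 1,3-dipolar cycloaddition of a nitrile imine to an alkyne.

Which number do we write down as the barrier of this step? Does it keep its value when we change the method behind the energy? And what happens to it when the gas phase gives way to a continuum? Let us fix the convention: unless something else is named, barriers are counted from the separated molecules and given in electronic energy, in the gas phase, at ωB97M-V/def2-TZVP//B3LYP-D3(BJ)/def2-SVP. For this saddle point the calculation gives a barrier of 8.7 kcal/mol at ωB97M-V/def2-TZVP//B3LYP-D3(BJ)/def2-SVP in the gas phase, in electronic energy, above the separated molecules.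

Now we keep the geometries and change the method of the energy alone. On the geometries optimised at B3LYP-D3(BJ)/def2-SVP, the saddle point's and those of the minima on both sides, the barrier in electronic energy above the separated molecules in the gas phase comes to 5.4 kcal/mol at B3LYP-D3(BJ)/def2-SVP, 7.4 kcal/mol at B3LYP-D3(BJ)/def2-TZVP, 8.9 kcal/mol at M06-2X/6-311+G(d,p), 8.4 kcal/mol at ωB97X-D/def2-SVP and 8.7 kcal/mol at ωB97M-V/def2-TZVP. We take three of these shifts one at a time, each against the level of the geometry. Set against B3LYP-D3(BJ)/def2-SVP, B3LYP-D3(BJ)/def2-TZVP//B3LYP-D3(BJ)/def2-SVP raises the barrier, counted from the separated molecules, by 2.0 kcal/mol; both barriers are in electronic energy in the gas phase. Set against B3LYP-D3(BJ)/def2-SVP, ωB97X-D/def2-SVP//B3LYP-D3(BJ)/def2-SVP raises the barrier, counted from the separated molecules, by 3.0 kcal/mol; both barriers are in electronic energy in the gas phase. Set against B3LYP-D3(BJ)/def2-SVP, M06-2X/6-311+G(d,p)//B3LYP-D3(BJ)/def2-SVP raises the barrier, counted from the separated molecules, by 3.5 kcal/mol; both barriers are in electronic energy in the gas phase.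

What remains on our list is the medium, with two solvents, each in two continuum models. We start with the pair for the one solvent. At B3LYP-D3(BJ)/def2-SVP, in electronic energy, a conductor-like polarizable continuum model of acetonitrile in place of the gas phase raises the barrier, counted from the separated molecules, by 1.7 kcal/mol. At B3LYP-D3(BJ)/def2-SVP, in electronic energy, the SMD (solvation model based on density) continuum model of acetonitrile in place of the gas phase raises the barrier, counted from the separated molecules, by 1.6 kcal/mol. Then we turn to the pair for the other solvent. At B3LYP-D3(BJ)/def2-SVP, in electronic energy, a conductor-like polarizable continuum model of toluene in place of the gas phase moves the barrier, counted from the separated molecules, by 0.9 kcal/mol: the two values count as about the same. At B3LYP-D3(BJ)/def2-SVP, in electronic energy, the SMD (solvation model based on density) continuum model of toluene in place of the gas phase raises the barrier, counted from the separated molecules, by 1.2 kcal/mol.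

Where does the step lead, once the ring has closed? The path ends with a -99.8 kcal/mol reaction energy at B3LYP-D3(BJ)/def2-SVP in the gas phase, in electronic energy, between the minima at the two ends of the path. The calculation also has a -103.5 kcal/mol reaction energy at ωB97M-V/def2-TZVP//B3LYP-D3(BJ)/def2-SVP in the gas phase, in electronic energy, between the minima at the two ends of the path.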